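The question is how high the barrier of the step below stands, how long its two forming bonds are at the transition state, and what that transition state looks like.

The forecaster could see the structures, the bonds that change, the level and the medium, and it could see no number of the calculation. The step is `O=C(c1cccc([C:6]#[N+:8][S-:2])c1)C(F)(F)F.Cl[C:9]#[CH:3]>>O=C(c1cccc(-[c:6]2[n:8][s:2][c:9](Cl)[cH:3]2)c1)C(F)(F)F`. The step drawn here, read from left to right, is a 1,3-dipolar cycloaddition of a nitrile sulfide to an alkyne. Partner A is `O=C(c1cccc([C:6]#[N+:8][S-:2])c1)C(F)(F)F`, which bears S2, C6 and N8, and partner B is `[CH:3]#[C:9]Cl`, which bears C3 and C9.

Partner A carries an aryl ring with two substituents in a meta relation: a trifluoroacetyl group and the chain of C6, N8 and S2. C6 is joined to the aryl ring and, by a triple bond, to N8. N8 bears a formal positive charge, and S2 bears a formal negative charge at the end of the chain. Partner B is a two-carbon triple bond, in which C9 bears the chlorine and C3 bears the hydrogen. Two bonds form, C6-C3 and S2-C9, and no bond is drawn as breaking. The product holds a new five-membered ring. In that drawn product C6 is joined to the aryl ring, to N8 and to C3, while S2 is joined to N8 and to C9, which keeps the chlorine.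

From these structures the forecaster reasoned that the barrier would be set by the cost of bending the linear dipole and the linear alkyne, and that the entropy lost on joining two molecules into one would add to that cost. It assumed that this entropy penalty would stand on top of the electronic barrier, and it guessed a single figure for the free-energy barrier on those terms. The forecaster thought that S2-C9 should be the less developed of the two forming bonds because of the large sulfur and its long, weak bond to carbon. It expected S2-C9 to sit clearly beyond C6-C3 at the transition state, and it guessed a length for each. The forecaster concluded that both lengths would lie distant from their final values, and that the transition state should therefore be early.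

Now to the calculation, where energies are given in free energy (harmonic, 1 M) at M06-2X/def2-TZVP//B3LYP-D3(BJ)/def2-SVP in the gas phase, unless something else is named, and a barrier is counted from the separated molecules. Along the path the bonds change in one stage.

The frontier orbitals of the two partners come before the energies. Partner A has the HOMO of partner A at -6.1 eV at B3LYP-D3(BJ)/def2-SVP and the LUMO of partner A at -3.0 eV at B3LYP-D3(BJ)/def2-SVP. Partner B has the HOMO of partner B at -7.5 eV at B3LYP-D3(BJ)/def2-SVP and the LUMO of partner B at 0.9 eV at B3LYP-D3(BJ)/def2-SVP. The gap from the HOMO of partner A to the LUMO of partner B at B3LYP-D3(BJ)/def2-SVP, 7.0 eV, is larger than the gap from the HOMO of partner B to the LUMO of partner A at B3LYP-D3(BJ)/def2-SVP, 4.6 eV.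

Distortion is paid on both sides of the saddle point: the electronic distortion energy of partner B at B3LYP-D3(BJ)/def2-SVP in the gas phase, 8.9 kcal/mol, is smaller than that of partner A, 11.6 kcal/mol. The 11.6 kcal/mol of electronic energy to distort partner A, the 8.9 kcal/mol of electronic energy to distort partner B and the electronic interaction energy of -12.7 kcal/mol between them add up to the barrier of 7.8 kcal/mol in electronic energy above the separated molecules at B3LYP-D3(BJ)/def2-SVP in the gas phase.

For the height that the question asks about, the calculation gives a barrier in free energy (harmonic, 1 M) above the separated molecules at M06-2X/def2-TZVP//B3LYP-D3(BJ)/def2-SVP in the gas phase that comes to 22.9 kcal/mol. The blind forecast of 27.0 kcal/mol for the barrier in free energy (harmonic, 1 M) above the separated molecules at M06-2X/def2-TZVP//B3LYP-D3(BJ)/def2-SVP in the gas phase lies 4.1 kcal/mol over the calculated value. The step as a whole comes with a reaction energy in free energy (harmonic, 1 M) between the separate, relaxed molecules of the two sides at M06-2X/def2-TZVP//B3LYP-D3(BJ)/def2-SVP in the gas phase that comes to -71.4 kcal/mol.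

Turn now from energies to geometry. The saddle point itself has a single imaginary frequency of 383i cm-1. C6-C3 makes up 68% of the stretching of the two forming bonds in the imaginary mode, and S2-C9 makes up 32% of the stretching of the two forming bonds in the imaginary mode.

The optimised structure has a C6-C3 distance of 2.32 Å at the transition state, and the forecast of 2.25 Å for C6-C3 is 0.07 Å shorter than the calculated value and counts as a hit. On the sulfur side of the new ring stands an S2-C9 distance of 2.80 Å. The forecast of 2.55 Å for S2-C9 is 0.25 Å shorter than the calculated value. Ring closure brings a C6-C3 distance of 1.44 Å at the product end of the path and an S2-C9 distance of 1.74 Å.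

The last question is the look of the saddle point, and for it the bond orders are of Wiberg's kind, in the IAO basis and the charges are IAO charges, at B3LYP-D3(BJ)/def2-SVP. The two forming bonds appear as C6-C3 with a bond order of 0.22 at the transition state and S2-C9 with a bond order of 0.20. The triple bonds of the two partners appear as C6-N8 with a bond order of 2.16 and C3-C9 with a bond order of 2.58. C6-C3 stands at 18% of its change in bond order, and S2-C9 stands at 17% of its change in bond order. On average the two forming bonds stand at 18% of their change in bond order, with a synchronicity of 0.97 at the transition state. On the position of this saddle point along the path, the blind forecast that the transition state would be early holds: this is an early transition state.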